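How high is the barrier of this step, and which of its several numbers is "the barrier"?

Begin with the drawing: `[CH3:3][OH:5].C[C:8](C)=[N:9]c1c(F)c(F)c(F)c(F)c1F>>[CH2:3]=[O:5].C[CH:8](C)[NH:9]c1c(F)c(F)c(F)c(F)c1F`. C3 bears H3 and two further hydrogens and is bonded to O5, which bears H5. C8 bears two methyl groups and a double bond to N9, and N9 bears a pentafluorophenyl ring. The bonds H3-C3 and O5-H5 break, while H3-C8 and H5-N9 form. C3-O5 rises to a double bond, and C8-N9 drops to a single bond.

As drawn, from left to right, this step is an uncatalysed transfer of two hydrogens from an alcohol to an imine.

The forecaster reasoned that a hydride leaving a saturated carbon should be intrinsically costly. The forecaster thought that both transfers would have to run through bent arrangements. The forecaster argued that the pentafluorophenyl ring should help somewhat by making C8 a better hydride acceptor. The forecaster judged the alcohol a weak hydride donor because formaldehyde would be a poor carbonyl. The forecaster concluded that the costs should outweigh the help. For the overall balance, the forecaster reasoned that oxidising the alcohol should be strongly uphill and that reducing the imine should return a somewhat smaller amount. The forecaster expected the electron-poor ring to disfavour the amine slightly. The forecaster concluded that the step should end endothermic.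

Now for the numbers: energies are given in electronic energy at ωB97M-V/def2-TZVP//B3LYP-D3(BJ)/def2-SVP in the gas phase, unless something else is named, and a barrier is counted from the separated molecules. The calculation finds a barrier of 34.8 kcal/mol in electronic energy above the separated molecules at ωB97M-V/def2-TZVP//B3LYP-D3(BJ)/def2-SVP in the gas phase. The blind forecast of 39.0 kcal/mol for the barrier in electronic energy above the separated molecules at ωB97M-V/def2-TZVP//B3LYP-D3(BJ)/def2-SVP in the gas phase lies 4.2 kcal/mol over the calculated value.

Keep the same saddle point and change the kind of energy. Zero-point motion brings a barrier of 33.1 kcal/mol in electronic energy with zero-point energy above the separated molecules at ωB97M-V/def2-TZVP//B3LYP-D3(BJ)/def2-SVP in the gas phase. The enthalpy of activation is the enthalpy difference between the saddle point and the starting molecules, which is the electronic difference plus the zero-point, thermal and pressure-volume terms. This quantity appears as a barrier of 31.9 kcal/mol in enthalpy above the separated molecules at ωB97M-V/def2-TZVP//B3LYP-D3(BJ)/def2-SVP in the gas phase. Free energy comes next, as a barrier of 45.7 kcal/mol in free energy (harmonic, 1 atm) above the separated molecules at ωB97M-V/def2-TZVP//B3LYP-D3(BJ)/def2-SVP in the gas phase. The treatment of the low modes brings a barrier of 46.0 kcal/mol in free energy (low modes after Grimme, 1 atm) above the separated molecules at ωB97M-V/def2-TZVP//B3LYP-D3(BJ)/def2-SVP in the gas phase. The other standard state brings a barrier of 43.8 kcal/mol in free energy (harmonic, 1 M) above the separated molecules at ωB97M-V/def2-TZVP//B3LYP-D3(BJ)/def2-SVP in the gas phase, and with the low modes treated as well it brings a barrier of 44.1 kcal/mol in free energy (low modes after Grimme, 1 M) above the separated molecules at ωB97M-V/def2-TZVP//B3LYP-D3(BJ)/def2-SVP in the gas phase.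

So far each count began at the separated molecules. The two partners also form a complex, the minimum at the reactant end of the path. That starting point yields a barrier of 42.7 kcal/mol in electronic energy above the complex of the two partners at ωB97M-V/def2-TZVP//B3LYP-D3(BJ)/def2-SVP in the gas phase. With free energy it yields a barrier of 41.9 kcal/mol in free energy (harmonic, 1 M) above the complex of the two partners at ωB97M-V/def2-TZVP//B3LYP-D3(BJ)/def2-SVP in the gas phase.

How far apart do the two zeros lie? Counted from the complex of the two partners the barrier in electronic energy at B3LYP-D3(BJ)/def2-SVP in the gas phase is 13.1 kcal/mol higher than counted from the separated molecules. One caution: in a basis of this size each partner borrows the other's basis functions once the two are close, which lowers the complex and the transition state by a few kcal/mol against the separated molecules (basis-set superposition).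

Where does the step lead? The path has a reaction energy in electronic energy between the minima at the two ends of the path at B3LYP-D3(BJ)/def2-SVP in the gas phase that comes to 6.3 kcal/mol. It also has a reaction energy in electronic energy between the minima at the two ends of the path at ωB97M-V/def2-TZVP//B3LYP-D3(BJ)/def2-SVP in the gas phase that comes to 5.6 kcal/mol. The two sides show a reaction energy in electronic energy between the separate, relaxed molecules of the two sides at ωB97M-V/def2-TZVP//B3LYP-D3(BJ)/def2-SVP in the gas phase that comes to 0.6 kcal/mol. The blind forecast of 3.0 kcal/mol for the reaction energy in electronic energy between the separate, relaxed molecules of the two sides at ωB97M-V/def2-TZVP//B3LYP-D3(BJ)/def2-SVP in the gas phase lies 2.4 kcal/mol over the calculated value.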